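`CC(C)(C)[C@@H:2]1[CH:8]=[CH:7][CH2:4][S@:6](=O)[O:3]1>>CC(C)(C)/[CH:2]=[CH:8]\[CH:7]=[CH2:4].O=[S:6]=[O:3]`

`O=[N+]([O-])c1cccc([C@H:2]2[CH:8]=[CH:7][CH2:4][S@@:6](=O)[O:3]2)c1>>O=[N+]([O-])c1cccc(/[CH:2]=[CH:8]\[CH:7]=[CH2:4])c1.O=[S:6]=[O:3]`

The two reactions drawn here belong to one class: read from left to right, each is a retro-hetero-Diels-Alder loss of sulfur dioxide from a sultine to a diene.

The single change between the two structures is the group on C2: a tert-butyl group in the tert-butyl member, a 3-nitrophenyl group in the 3-nitrophenyl member. Each reactant is a six-membered ring running C2, C8, C7, C4, S6, O3 and back to C2. C2 is a ring carbon with one hydrogen, bonded to O3, to C8 and to the changed group. C8 and C7 carry the ring's one carbon-carbon double bond, C4 is a methylene carbon between C7 and S6, and S6 bears an oxygen outside the ring beside its ring bond to O3. In the tert-butyl member, a quaternary carbon with three methyl groups is attached to C2. In the 3-nitrophenyl member, C2 is attached to a carbon of a benzene ring, with the nitro group meta to that attachment. Two bonds break in each reaction: C4-S6 and C2-O3. Around the ring, C4-C7 rises to a double bond, C8-C2 rises to a double bond, C7-C8 drops to a single bond and O3-S6 rises to a double bond. The changed group sits directly on C2, an atom of the breaking C2-O3 bond. The products are sulfur dioxide, holding S6, O3 and the other oxygen, and an open-chain diene with double bonds at C4-C7 and C8-C2, C4 as its methylene end and the changed group on C2, drawn cis to C7.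

Electronic energy and the gas phase hold for every barrier here; at 1.0 kcal/mol or less a gap counts as too close to call; the energies at both levels rest on the geometries optimised at B3LYP-D3(BJ)/def2-SVP; the two barriers have one kind of zero: the reactant at its lowest located minimum.

For the tert-butyl member the barrier at M06-2X/def2-TZVP is 31.8 kcal/mol, for the 3-nitrophenyl member it is 26.6 kcal/mol: the 3-nitrophenyl member has the lower one, by 5.2 kcal/mol.

The tert-butyl member's barrier stands at 31.5 kcal/mol and the 3-nitrophenyl member's at 26.8 kcal/mol at ωB97M-V/def2-TZVP; between the two lies a gap of 4.7 kcal/mol, the 3-nitrophenyl member being the lower.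

From M06-2X/def2-TZVP to ωB97M-V/def2-TZVP the tert-butyl member's barrier moves by -0.3 kcal/mol and the 3-nitrophenyl member's by +0.2 kcal/mol; taken as the 3-nitrophenyl member's barrier less the tert-butyl member's, the gap is -5.2 kcal/mol at M06-2X/def2-TZVP and -4.7 kcal/mol at ωB97M-V/def2-TZVP, a move of 0.5 kcal/mol.

For the 240 pairs counted in this class, which 221 reactions make up, a single barrier moves by a median of 0.3 kcal/mol, the gap of a pair by a median of 0.2 kcal/mol, signs left aside; eight of ten gaps keep within 0.5 kcal/mol; 110 of the pairs have a gap that is called at M06-2X/def2-TZVP: at ωB97M-V/def2-TZVP the order is kept in 98 of these, turned round in none and too close to call in 12; this pair is one of those counted.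

If a further pair of this class is in question, the gap at ωB97M-V/def2-TZVP is usually found within 0.5 kcal/mol of the gap at M06-2X/def2-TZVP; a barrier by itself moves by 0.3 kcal/mol in the median, more than a gap (0.2 kcal/mol) but less than twice as far; none of these numbers says how accurate either level is.

The gap of this pair moves by 0.5 kcal/mol, which lies within the 0.5 kcal/mol of eight in ten; and the order stands: the lower barrier is the 3-nitrophenyl member's at M06-2X/def2-TZVP and at ωB97M-V/def2-TZVP.

How often such an estimate holds was counted on some computed cases of the class; for further cases it may hold less often.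

Each member's transition state is the exo one; the endo paths are not compared here.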